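In `Fc1cc2[c:7]([C:1](=[O:4])[O-:10])[n:5][o:6][c:2]2cc1Br>>[O:4]=[C:1]=[O:10].Fc1cc([C:7]#[N:5])[c:2]([O-:6])cc1Br`, two bonds have to break, C1-C7 and N5-O6, and the drawing marks no new bond between atoms that were apart. The step drawn here, read from left to right, is a Kemp decarboxylation, in which a 1,2-benzisoxazole-3-carboxylate loses carbon dioxide as the N-O bond breaks, drawn as one step.

The reactant is a five-membered ring fused to a benzene ring, and the benzene ring bears fluorine and bromine. C7 carries the carboxylate group, whose carbon is C1 and whose oxygens are O4 and O10, with the negative charge drawn on O10. N5 is bonded to C7 and to O6, and O6 is bonded to C2 of the benzene ring. On the product side, C1 leaves as carbon dioxide, C1-O10 ends as a double bond, C7-N5 ends as the triple bond of a cyano group, and O6 ends as a negatively charged oxygen on C2.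

What has to be known? Do the two breaks run in one stage or in two? Which of them has gone further at the saddle point? Which atom takes up charge as N5-O6 opens?

On the path itself, along the path the bonds change in one stage. The distances come next. The optimised reactant has C1-C7 at 1.53 Å at the reactant end of the path and N5-O6 at 1.40 Å. The saddle point has C1-C7 at 1.80 Å and N5-O6 at 2.09 Å at the transition state.

Distances alone leave open how much of each bond is gone. Throughout, bond orders are Wiberg bond orders in the IAO basis and charges are IAO charges. C1-C7 has covered 45% of the way to its product bond order at the transition state, and N5-O6 has covered 66% of the way to its product bond order. In absolute terms, the bond order of C1-C7 at the transition state, 0.51, is larger than that of N5-O6, 0.37. As for the sequence, along the path C1-C7 lags behind N5-O6. How evenly do the two breaks share the work? The calculation arrives at a synchronicity of 0.81 at the transition state. And the position of this structure between the two ends? The saddle point is central.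

Now the charge. The oxygen of the opening ring bond is the atom to check, and the optimised structures have O6 with a charge of -0.20 e at the reactant end of the path and then O6 with a charge of -0.50 e at the transition state. Its partner in that bond shows N5 with a charge of -0.15 e at the reactant end of the path and then N5 with a charge of -0.20 e at the transition state.

How high is the climb to this structure, and how much does the answer depend on the functional? For the energies, unless the sentence names something else, read every energy as electronic energy at B3LYP-D3(BJ)/ma-def2-SVP (with p functions on hydrogen) in a conductor-like polarizable continuum model of acetonitrile and every barrier as measured from the minimum at the reactant end of the path; the geometries were optimised in that medium too. The barrier in electronic energy above the minimum at the reactant end of the path in a conductor-like polarizable continuum model of acetonitrile, always with the saddle point and the minima on both sides as optimised at B3LYP-D3(BJ)/ma-def2-SVP (with p functions on hydrogen), comes to 20.1 kcal/mol at B3LYP-D3(BJ)/ma-def2-SVP (with p functions on hydrogen), 17.3 kcal/mol at B3LYP-D3(BJ)/def2-TZVP, 29.2 kcal/mol at M06-2X/def2-TZVP and 28.1 kcal/mol at ωB97M-V/def2-TZVP.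

What part does the medium play in that climb? The barrier, counted from the reactant at its lowest located minimum, rises by 12.2 kcal/mol on the way from the gas phase into a conductor-like polarizable continuum model of acetonitrile, at B3LYP-D3(BJ)/ma-def2-SVP (with p functions on hydrogen), both on the geometries optimised in a conductor-like polarizable continuum model of acetonitrile, in electronic energy.

Where does the step end? The calculation closes the path with a reaction energy that comes to -26.2 kcal/mol in electronic energy between the minima at the two ends of the path at B3LYP-D3(BJ)/ma-def2-SVP (with p functions on hydrogen) in a conductor-like polarizable continuum model of acetonitrile.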